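`C/[C:1](N)=[N:5]\[CH:4](C)[NH2:2]`

Which bond has to be made and which has to be broken between C1, C4 and N2? Read it off the reaction: `C/[C:1](N)=[N:5]\[CH:4](C)[NH2:2]>>C[C:1](N)(/[N:5]=[CH:4]/C)[NH2:2]`. The steps classed with this one are steps that start from one molecule, taken from a public data set and computed anew; they share one pattern of bonds with it: a carbon-nitrogen bond forms, a carbon-nitrogen bond breaks, a carbon-nitrogen single bond becomes a double bond and a carbon-nitrogen double bond becomes a single bond. For the class it counts which bonds change and which of them share an atom, nothing else in the molecule; no member has more than 10 non-hydrogen atoms. You make C1-N2 and you break C4-N2. What is the reactant? It is one open-chain molecule, an amidine. C1 bears a methyl group and an unlabelled amino group, and a double bond joins it to N5. A single bond joins N5 to C4. What sits on C4? One hydrogen, a methyl group and the amino group whose nitrogen is N2, with its two hydrogens. That amino group is the one you have to watch, and the unlabelled amino group on C1 is a bystander in the bond count. Where do the reacting atoms stand at the saddle point? There C1, N2, C4 and N5 form a ring of four atoms. And the product? C1-N2 is the new bond, C1-N5 drops to a single bond, and C4-N5 rises to a double bond. C1 is now a saturated carbon bearing two amino groups, a methyl group and N5, while C4 is the carbon of an imine, with one hydrogen and a methyl group. Barriers from the minimum at the reactant end of the path, in electronic energy, in the gas phase, on geometries optimised at B3LYP-D3(BJ)/def2-SVP. From M06-2X/def2-TZVP to ωB97M-V/def2-TZVP this step's barrier goes from 67.4 kcal/mol to 65.3 kcal/mol: by -2.1 kcal/mol. For that change the class's median is -1.6 kcal/mol over 116 steps computed alike; eight of ten lie between -2.4 kcal/mol and -0.6 kcal/mol; this step lies inside that span. For a next step of this class computed alike: add the class's median to the barrier at M06-2X/def2-TZVP and allow for 1.0 kcal/mol: in eight of ten or more of these steps the sum lay that near the barrier at ωB97M-V/def2-TZVP. This step's own barriers, 67.4 kcal/mol at M06-2X/def2-TZVP and 65.3 kcal/mol at ωB97M-V/def2-TZVP, differ by 2.1 kcal/mol; with the median added the sum reads 65.8 kcal/mol and misses by 0.5 kcal/mol: within the allowance. This step belongs to the 116 steps counted.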